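Which bonds have to be made and which broken between the labelled atoms? Read them off the reaction as drawn: `COC(OC)[C:3](=[C:2]=[O:4])[C:5](C)=[O:7].C[C:6]#[CH:10]>>COC(OC)[c:3]1[c:2](=[O:4])[c:6](C)[cH:10][o:7][c:5]1C`. The step drawn here, read from left to right, is a [4+2] cycloaddition of an alpha-oxoketene with an alkyne to a 4H-pyran-4-one.

Start with the two molecules as you see them drawn. The left-hand molecule is built around C3. That carbon carries three things: a dimethoxymethyl group, the ketene carbon C2, joined to it by a double bond, and the acetyl carbon C5, joined to it by a single bond. C2 also has a double bond to O4, and C5 has a double bond to O7 and bears a methyl group. Trace the chain O7, C5, C3, C2 and you have four atoms in a row, with a double bond at each end. The right-hand molecule is propyne: C6 bears the methyl group, C10 bears the hydrogen, and the two share a triple bond.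

What do you have to connect? O7 has to reach C10, the alkyne carbon with the hydrogen, so O7-C10 forms. C2 has to reach C6, the alkyne carbon with the methyl group, so C2-C6 forms. Those two are the new bonds, and no bond on the drawing breaks outright. What else changes? O7-C5 drops to a single bond, C3-C2 drops to a single bond, and C5-C3 rises to a double bond. In the alkyne, C10-C6 drops to a double bond.

And what is new in the product? A six-membered ring, with O7 as the ring oxygen between C5 and C10. C5 keeps its methyl group, C3 its dimethoxymethyl group, C6 its methyl group and C10 its hydrogen, and C2 is now the ring carbonyl carbon, with O4 on it.

On geometries from B3LYP-D3(BJ)/def2-SVP throughout: electronic energies in the gas phase, with barriers from the separated molecules. From B3LYP-D3(BJ)/def2-SVP to ωB97M-V/def2-TZVP this step's barrier goes from 17.9 kcal/mol to 25.5 kcal/mol: by +7.6 kcal/mol. The class's own record, 47 steps computed alike: a median move of +7.3 kcal/mol, eight of ten from +6.1 kcal/mol to +8.3 kcal/mol: this step lies inside that span. For a next step of this class computed alike: add the class's median to the barrier at B3LYP-D3(BJ)/def2-SVP and allow for 1.2 kcal/mol: so near the sum came to the barrier at ωB97M-V/def2-TZVP in eight of ten or more of these steps. For this step too the sum came within the allowance: 25.2 kcal/mol, 0.3 kcal/mol from its barrier at ωB97M-V/def2-TZVP.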